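A hydrogen hops from carbon to oxygen inside one molecule: that, the forecaster thought, would be the whole event. I start from the same place. The reactant is `O=CN1CC(O)C1`, a four-membered ring with a nitrogen that carries a formyl group. The product is `OC=[N+]1[CH-][C@@H](O)C1`. With labels the step is `OC1CN([CH:8]=[O:9])[CH2:5]1>>O[C@H]1C[N+](=[CH:8][OH:9])[CH-:5]1`.

I read the bonds off the drawing. C5-H5 breaks. O9-H5 forms. C5 ends with a formal negative charge, the nitrogen with a formal positive one. The reacting atoms close a ring of five atoms at the transition state. That much is plain from the structures.

Now the forecaster's line of thought. The forecaster mistakenly pictured the product, a conjugated azomethine ylide, as a bare carbanion beside a cationic nitrogen. It reasoned, wrongly, that nothing on C5 could spread that charge, which is in fact delocalised onto C8. On the forecaster's view, the product should therefore lie high above the neutral amide. From that the forecaster concluded that the transition state would come late. A late transition state should show H5 close to O9. It should also show C5-H5 stretched, though the forecaster expected that stretch to stay moderate.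

On the barrier, the forecaster argued from cost piled on cost. The ring of five atoms would force a bent path for the hydrogen. The forecaster thought the azetidine ring would leave no room to relax. It reasoned that the amide's delocalisation would have to be given up. The forecaster judged the carbon-hydrogen bond a poor acid and the formyl oxygen a poor base. The remote hydroxyl group was thought to give no help. The barrier should then be the energy of the product plus an extra penalty.

I commit to those guesses and turn to the calculation. Geometry comes before energy. At the start the calculation gives C5-H5 at 1.11 Å at the reactant end of the path. At the saddle point it gives 1.06 Å for O9-H5 and 1.81 Å for C5-H5 at the transition state. The finished bond is O9-H5 at 0.97 Å at the product end of the path.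

How far have the bonds changed? A convention is needed here: bond orders are Wiberg bond orders in the IAO basis and charges are IAO charges, at B3LYP-D3(BJ)/def2-SVP. The calculation finds that O9-H5 stands at 75% of its change in bond order at the transition state, and that C5-H5 stands at 76% of its change in bond order. As for the course of the path, along the path O9-H5 and C5-H5 change together. The carbonyl takes part too, and the calculation gives a C8-O9 bond order of 1.26 at the transition state.

Where does the charge go? I look at C5. The calculation gives C5 with a charge of -0.16 e at the reactant end of the path and then C5 with a charge of -0.42 e at the transition state. The moving hydrogen is H5 with a charge of 0.30 e.

Now the energies. One convention for them: barriers are counted from the minimum at the reactant end of the path; unless something else is named they are given in electronic energy, in the gas phase, at ωB97M-V/def2-TZVP//B3LYP-D3(BJ)/def2-SVP. The calculation gives a barrier of 54.0 kcal/mol in electronic energy above the minimum at the reactant end of the path at ωB97M-V/def2-TZVP//B3LYP-D3(BJ)/def2-SVP in the gas phase. For the whole step it gives a reaction energy of 52.2 kcal/mol in electronic energy between the minima at the two ends of the path at ωB97M-V/def2-TZVP//B3LYP-D3(BJ)/def2-SVP in the gas phase.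

I go through the guesses one at a time. On the place of the saddle point along the path: the blind forecast that the transition state would be late holds: this is a late transition state. On the new bond to oxygen: the blind forecast of 1.14 Å for O9-H5 at the transition state came out 0.08 Å too long, which counts as a hit. On the bond to carbon: the forecast of 1.48 Å for C5-H5 came out 0.33 Å too short. On the height of the climb: the blind forecast of 64.0 kcal/mol for the barrier in electronic energy above the minimum at the reactant end of the path at ωB97M-V/def2-TZVP//B3LYP-D3(BJ)/def2-SVP in the gas phase came out 10.0 kcal/mol too high.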